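Which bonds have to be made and broken in `CC(C)([N+](=O)[O-])[C:3]#[CH:4].C1CO[BH:7]O1>>CC(C)([N+](=O)[O-])[C:3](=[CH2:4])[B:7]1OCCO1`? C3-B7 forms, C4-H7 forms, and B7-H7 breaks. C3-C4 is drawn triple on the left and double on the right. As drawn, from left to right, this step is a hydroboration of an alkyne by a free monomeric borane, boron and hydrogen adding to one side over four centres.

What has to be known before anyone quotes a barrier for this step? How high does the saddle point between these two ends stand, in which kind of energy, and counted from which starting point? One convention comes first: unless something else is named, an energy here is an electronic energy at ωB97M-V/def2-TZVP on geometries from B3LYP-D3(BJ)/def2-SVP in the gas phase and a barrier is counted from the separated molecules. On that footing the calculation arrives at a barrier of 31.3 kcal/mol at ωB97M-V/def2-TZVP//B3LYP-D3(BJ)/def2-SVP in the gas phase, in electronic energy, above the separated molecules.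

A sceptic asks next what the motion of the nuclei adds to that bare figure. Zero-point energy is the vibrational energy that a molecule keeps even in its lowest vibrational state. Once it enters the count, the step has a barrier of 31.3 kcal/mol at ωB97M-V/def2-TZVP//B3LYP-D3(BJ)/def2-SVP in the gas phase, in electronic energy with zero-point energy, above the separated molecules. Enthalpy is the next term to check, and here the step has a barrier of 30.9 kcal/mol at ωB97M-V/def2-TZVP//B3LYP-D3(BJ)/def2-SVP in the gas phase, in enthalpy, above the separated molecules.

Two further choices remain, and both must be named whenever the number is quoted. The harmonic form yields a barrier of 43.8 kcal/mol at ωB97M-V/def2-TZVP//B3LYP-D3(BJ)/def2-SVP in the gas phase, in free energy (harmonic, 1 atm), above the separated molecules. Does the handling of the low modes matter? The step now shows a barrier of 44.1 kcal/mol at ωB97M-V/def2-TZVP//B3LYP-D3(BJ)/def2-SVP in the gas phase, in free energy (low modes after Grimme, 1 atm), above the separated molecules. The standard state is still open. Changing it, the calculation finds a barrier of 41.9 kcal/mol at ωB97M-V/def2-TZVP//B3LYP-D3(BJ)/def2-SVP in the gas phase, in free energy (harmonic, 1 M), above the separated molecules. The same change, applied to the low-mode form, leaves a barrier of 42.2 kcal/mol at ωB97M-V/def2-TZVP//B3LYP-D3(BJ)/def2-SVP in the gas phase, in free energy (low modes after Grimme, 1 M), above the separated molecules.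

Until now every count has begun at the separated molecules. Where else can it begin? The two partners also form a complex, and that minimum at the reactant end is a starting point of its own. Counted from there, the step has a barrier of 34.4 kcal/mol at ωB97M-V/def2-TZVP//B3LYP-D3(BJ)/def2-SVP in the gas phase, in electronic energy, above the complex of the two partners. The matching free energy comes to a barrier of 37.4 kcal/mol at ωB97M-V/def2-TZVP//B3LYP-D3(BJ)/def2-SVP in the gas phase, in free energy (harmonic, 1 M), above the complex of the two partners. How far apart do the two zeros lie? Counted from the complex of the two partners the barrier in electronic energy at B3LYP-D3(BJ)/def2-SVP in the gas phase is 4.9 kcal/mol higher than counted from the separated molecules. Keep basis-set superposition in mind: with a double-zeta basis, partners that sit close use each other's basis functions, so the complex and the saddle point both come out a few kcal/mol too low relative to the separated molecules.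

Where does the step lead once the saddle point is passed? The step has a -50.8 kcal/mol reaction energy at B3LYP-D3(BJ)/def2-SVP in the gas phase, in electronic energy, between the minima at the two ends of the path. It also has a -49.5 kcal/mol reaction energy at ωB97M-V/def2-TZVP//B3LYP-D3(BJ)/def2-SVP in the gas phase, in electronic energy, between the minima at the two ends of the path.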